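Bonds to make in `CC[N:4]=[N+:1]=[N-:7].C1COC(C[C:2]#[CH:3])O1>>CC[n:4]1[n:1][n:7][c:2](CC2OCCO2)[cH:3]1`: N4-C3 and N7-C2, both new, with nothing drawn as breaking outright. Now the partners. The azide is ethyl azide, a chain of three nitrogens: N4 carries the ethyl group and a double bond to N1, N1 in the middle carries the formal plus charge and a second double bond to N7, and N7 at the end carries the formal minus charge. The alkyne is terminal: C3 is the end carbon with its hydrogen, and C2 is the inner carbon of the triple bond. C2 carries a methylene group, and that methylene is attached to a dioxolane ring, a ring of five atoms, at the ring carbon between its two oxygens. Both new bonds go onto the triple bond, one at each carbon, and both start from the ends of the nitrogen chain. Closing them gives a new five-atom ring of three nitrogens and two carbons, with no formal charge left on N1 or N7. C3-C2, N4-N1 and N1-N7 all end up as bonds of that ring.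

Of this reaction's class 37 reactions are computed by us and summarised on a card (the numbers of one class's reactions, counted together); each is, as drawn, a 1,3-dipolar cycloaddition of an azide to an alkyne; without exception they pair an azide with a terminal alkyne; for each the path counted is the one that bonds the substituted carbon of the alkyne to the terminal nitrogen of the azide. From member to member of the card the group on the azide's nitrogen and the group on the methylene carbon beside a terminal triple bond change; as drawn they differ in nothing else. The level is ωB97M-V/def2-TZVP//B3LYP-D3(BJ)/def2-SVP in the gas phase, the energies are electronic, and a barrier counts from the separated molecules. The card's median barrier is 19.4 kcal/mol, and eight of ten of its barriers lie between 17.6 kcal/mol and 20.5 kcal/mol. The card's test on itself: each member is left out in turn and given the median of the others; the mean absolute error is 0.8 kcal/mol, and 89% of the estimates lie within two kcal/mol. Made without this reaction, the estimate is 19.4 kcal/mol. This reaction's calculated barrier is 20.0 kcal/mol. This barrier lies inside the span in which eight of ten of the card's barriers lie. The estimate came out 0.6 kcal/mol too low, a miss smaller than the card's mean error of 0.8 kcal/mol. At the saddle point, N4-C3 spans 2.15 Å to 2.21 Å over the card's middle eight tenths, is estimated at 2.18 Å and calculated at 2.18 Å; N7-C2 spans 2.17 Å to 2.24 Å over the card's middle eight tenths, is estimated at 2.20 Å and calculated at 2.21 Å. The two forming bonds are equally long to within 0.03 Å, in the estimate and in the calculation.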